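`[RhH2+:5]<-1<-2(<-[CH2:3]=[CH:8]1c1c(c(=O)n(nc1C)C)[NH:7]CC)(<-[OH:1]C)<-[P:6](C)(C)c1ccccc1[P:4]2(C)C`

We start at Rh5 and read what sits next to it: two hydrides, one of them H5, and the alkene carbons C3 and C8, with C8 carrying a six-membered ring that holds two adjacent nitrogens, a carbonyl, two methyl groups and the ethylamino group at N7. Here is the step on our board: `[RhH2+:5]<-1<-2(<-[CH2:3]=[CH:8]1c1c(c(=O)n(nc1C)C)[NH:7]CC)(<-[OH:1]C)<-[P:6](C)(C)c1ccccc1[P:4]2(C)C>>[RhH+:5]<-1(<-[OH:1]C)([C@@H:8]([CH3:3])c2c([NH:7]CC)c(=O)n(nc2C)C)<-[P:4](C)(C)c2ccccc2[P:6]1(C)C`. What happens here is a hydride shift from a cationic rhodium dihydride to the end carbon of a bound alkene. At the start Rh5 carries bis(dimethylphosphino)benzene and methanol. The energies and coordinates were produced by OrbMol v2, which is a neural network potential. The whole holds a single positive charge in all, with no counterion. The alkene starts lined up with the bond from Rh5 to H5, so no turn is in the barrier.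

The blind forecaster saw the drawing, the type of step and a note on the start, and no number. It took the metal for a cationic, electron-poor trivalent centre under a rigid, strongly donating chelate, with methanol as a spectator, and it reasoned that the lined-up alkene needed little reorganisation and that a phosphorus donor opposite H5 made that hydride especially labile. It sent H5 to C3, the less hindered end of an alkene polarised by the electron-poor ring, while the metal slid onto C8 to give a benzylic secondary alkyl, helped by the ring though crowded by the amino and methyl groups beside it. Migration to a bound alkene on a cationic centre struck it as very easy, and it settled on a small barrier with an early to intermediate saddle point, H5 only modestly stretched from the metal. It judged the step clearly downhill, with a new carbon-hydrogen bond and metal-carbon bond paid for by one metal-hydrogen bond and the pi bond. It held back some of that gain for the open site in the product, only partly filled by an agostic contact or a side group, and for the strain of the secondary alkyl, and it committed to a moderate exothermicity.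

Now we turn to what the calculation found. OrbMol v2 aims to copy ωB97M-V/def2-TZVPD; a small network trained at that level on like steps corrected its electronic energies. The electronic energies include no zero-point energy, while a hydrogen moves in this step. The measure is gas-phase electronic energy, from the starting form. From there we climb to a saddle point 3.2 kcal/mol above the start. The path started from a single initial conformer. Forms with the ligands rearranged were not computed. For the barrier the guess came to 6.0 kcal/mol, 2.8 kcal/mol too high. Counted from the start, the final form is 1.9 kcal/mol lower. On end minus start the forecaster gave -12.0 kcal/mol, which is 10.1 kcal/mol too low. The final form then faces a return barrier of 5.1 kcal/mol.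

Next we follow the atoms on the board. What happens to H5 and C3 along the way? C3-H5 forms while Rh5-H5 and Rh5-C3 turn into an agostic contact. At the saddle point Rh5-H5 stands at 1.62 Å; it is 1.57 Å in the reactant form and 1.84 Å in the product form. For Rh5-H5 at the transition state the guess stood at 1.72 Å, 0.10 Å too long. At the saddle point Rh5-C3 stands at 2.23 Å; it is 2.26 Å in the reactant form and 2.32 Å in the product form. No length is given for C3-H5 at the saddle point, where the method is less certain. C3-H5 is 1.18 Å in the product form. It is not drawn, but at the end H5 and C3 are still held by Rh5, an agostic contact. At the saddle point Rh5-C8 is 2.20 Å, in the product form 2.10 Å. C8-C3 passes from 1.38 Å through 1.42 Å at the saddle point to 1.50 Å. Rh5-P4 is 2.38 Å in the reactant form, 2.33 Å at the saddle point and 2.23 Å in the product form. Rh5-P6 passes from 2.25 Å in the reactant form to 2.29 Å in the transition state and to 2.33 Å in the product form. Last, we look across from the methanol to the ethylamino nitrogen. The distance H1···N7 is 1.7 Å at all three points.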